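What the forecaster could see: the structures, the bonds that change, the level, the medium and what was asked. Hidden from it: every number of the calculation.

The step as drawn is `CC(=O)O/[CH:8]=[CH:9]\[CH:5]=[CH2:6].CC(=O)[C:1]#[CH:7]>>CC(=O)O[C@@H:8]1[CH:9]=[CH:5][CH2:6][CH:7]=[C:1]1C(C)=O`. As drawn, from left to right, this step is a Diels-Alder reaction with an alkyne as the dienophile. Turning an acyl group about its bond to the alkyne carbon can give more than one saddle point, and only one of them is given here, so its barrier is not shown to be the lowest; in a check of twelve reactions of ester and ketone alkynes (b3lyp-d3bj with def2-svp, three starts each, one group turned) two or three were found, the next about as high as the lowest on ten. Partner A is `[CH2:6]=[CH:5]/[CH:9]=[CH:8]\OC(C)=O`, which bears C5, C6, C8 and C9, and partner B is `[CH:7]#[C:1]C(C)=O`, which bears C1 and C7.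

Reading the drawing first. The acetoxy group stands on C8 and the acetyl group stands on C1. C6 is the unsubstituted end of the diene, and C7 is the alkyne carbon that carries a hydrogen. C6-C7 and C8-C1 are the new bonds, and the product has a ring of six carbons. In that ring C5-C9 rises to a double bond, while C6-C5 and C9-C8 drop to single bonds. C7-C1 is triple in the reactant and double in the product.

The forecaster reasoned that the acetoxy oxygen on C8 would push electron density through the diene onto C6. It reasoned that the acetyl group on C1 would pull density out of the triple bond and make C7 the electrophilic site. C6 and C7 should then be the matched pair. Their bond should be clearly advanced at the transition state, and the C8-C1 bond should lag and stay noticeably longer. That matching should also make the barrier cheaper than for an unactivated diene and alkyne. The forecaster thought two costs would work against it. The linear alkyne would have to bend, and the diene would have to pay conformational energy to reach the ring-shaped arrangement. The forecaster inferred its figure for the barrier from that balance. The transition state should then sit midway along the path, with one bond partly made and the other still long.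

Now the calculation, starting with the two new bonds at the saddle point, where the reacting atoms form a ring of six atoms. The optimised structure has a C6-C7 distance of 1.89 Å at the transition state. The forecast of 2.10 Å for C6-C7 turned out 0.21 Å too long. Over at the substituted end stands a C8-C1 distance of 3.18 Å. The forecast of 2.50 Å for C8-C1 turned out 0.68 Å too short. For scale, the path finishes at a C6-C7 distance of 1.49 Å at the product end of the path and a C8-C1 distance of 1.51 Å.

Next come the energies. Unless the sentence names something else, read every energy as electronic energy at ωB97M-V/def2-TZVP on geometries from B3LYP-D3(BJ)/def2-SVP in the gas phase and every barrier as measured from the separated molecules. The overall balance of the step is a reaction energy of -67.6 kcal/mol between the separate, relaxed molecules of the two sides, in electronic energy at ωB97M-V/def2-TZVP//B3LYP-D3(BJ)/def2-SVP in the gas phase. And what goes into the climb? With the saddle point split into its two distorted partners, the 13.5 kcal/mol of electronic energy to distort partner A, the 13.6 kcal/mol of electronic energy to distort partner B and the electronic interaction energy of -17.0 kcal/mol between them add up to the barrier of 10.1 kcal/mol in electronic energy above the separated molecules at B3LYP-D3(BJ)/def2-SVP in the gas phase. Now the height itself: with the saddle point and the minima on both sides kept as optimised at B3LYP-D3(BJ)/def2-SVP, the barrier in electronic energy above the separated molecules in the gas phase comes to 10.1 kcal/mol at B3LYP-D3(BJ)/def2-SVP, 17.9 kcal/mol at M06-2X/6-311+G(d,p), 19.7 kcal/mol at M06-2X/def2-TZVP, 18.6 kcal/mol at ωB97X-D/6-311+G(d,p) and 21.2 kcal/mol at ωB97M-V/def2-TZVP. The blind forecast of 23.0 kcal/mol for the barrier in electronic energy above the separated molecules at ωB97M-V/def2-TZVP//B3LYP-D3(BJ)/def2-SVP in the gas phase turned out 1.8 kcal/mol too high, which counts as a hit.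

Last question: how far along the path does the saddle point sit? Bond orders are Wiberg bond orders in the IAO basis and charges are IAO charges, at B3LYP-D3(BJ)/def2-SVP. The forming bonds carry a C6-C7 bond order of 0.52 at the transition state and a C8-C1 bond order of 0.09. The diene chain shows a C5-C9 bond order of 1.30, a C6-C5 bond order of 1.39 and a C9-C8 bond order of 1.57. The alkyne side has a C7-C1 bond order of 2.33. Between the two molecules, partner A has given up 0.22 e of charge at the transition state, and partner B has taken up 0.22 e of charge at the transition state. Measured against the whole path, C6-C7 has made 50% of its change in bond order at the transition state, and C8-C1 has made 9% of its change in bond order. On average the two forming bonds stand at 29% of their change in bond order. The blind forecast that the transition state would be central does not hold: the saddle point is early.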